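Which bonds have to be made and which have to be broken can be read from the reaction as drawn, `CN(C)C(=O)[CH:7]=[N+:6]=[N-:8].C[C:5]([N+](=O)[O-])=[CH2:9]>>CN(C)C(=O)[C@@H:7]1[N:6]=[N:8][CH2:9][C@@:5]1(C)[N+](=O)[O-]`. The step drawn here, read from left to right, is a 1,3-dipolar cycloaddition of a diazo compound to an alkene. Two bonds have to be made, C7-C5 and N8-C9, and no bond has to be broken outright. C7-N6 drops to a single bond, and C5-C9 drops to a single bond. N6-N8 is drawn as a double bond on both sides of the arrow.

The diazo compound, `CN(C)C(=O)[CH:7]=[N+:6]=[N-:8]`, supplies the chain of C7, N6 and N8. C7 is double-bonded to N6, which bears a formal positive charge, and N6 is double-bonded to N8, which bears a formal negative charge. C7 bears one hydrogen and is bonded directly to the carbonyl carbon of a dimethylamide group, whose nitrogen holds two methyl groups. The alkene, `C[C:5]([N+](=O)[O-])=[CH2:9]`, has two different ends. C9 is a methylene end with two hydrogens and no other substituent, whereas C5 bears a methyl group and a nitro group and has no hydrogen.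

The labels pair these ends with the ends of the diazo chain: the substituted carbon C5 bonds to the carbon C7, and the methylene carbon C9 bonds to the terminal nitrogen N8. The product, `CN(C)C(=O)[C@@H:7]1[N:6]=[N:8][CH2:9][C@@:5]1(C)[N+](=O)[O-]`, contains a ring of five atoms, running C7, N6, N8, C9, C5 and back to C7. The formal charges on N6 and N8 are gone in this ring, and the nitro group keeps its own pair of charges as drawn. C7 keeps its hydrogen and its dimethylamide group, and C5 keeps its methyl and nitro groups. The amide-bearing and nitro-bearing carbons are therefore direct neighbours in the ring, and each is drawn with a defined configuration. C9 stands as a methylene group between N8 and C5. At the saddle point of this step, the reacting atoms C7, N6, N8, C9 and C5 form a ring of five atoms, with both new contacts present at once as partial bonds.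

At B3LYP-D3(BJ)/def2-SVP in the gas phase: electronic energies, counted from the complex of the two partners; a bond's progress is the share made of its change in Wiberg bond order between the path's two ends. This step's barrier is 21.5 kcal/mol and its reaction energy -13.6 kcal/mol. The saddle point has C7-C5 at 2.26 Å (bond order 0.33) and N8-C9 at 2.04 Å (bond order 0.44). There the two forming bonds have come 39% of their way on the mean; in its class, 657 steps computed alike, the median is 34% and eight of ten lie between 27% and 39%: this step lies at the upper edge of that span, within a point of its end. Halved at the median of their reaction energies, -23.3 kcal/mol, these steps show a median of 32% at the saddle points of the more downhill half and of 37% in the other half: in this class the bonds have come less far at the saddle points of the more downhill steps; this step is of the less downhill half. Its class beside two others computed alike, in the order of their median reaction energies; each gives that median and the median of how far the bonds have come at the saddle points: 274 steps of the kind a retro-Diels-Alder loss of dinitrogen from a 3,6-dihydropyridazine to a diene: -31.5 kcal/mol, 38%; this step's own class, 657 steps: -23.3 kcal/mol, 34%; 382 steps of the kind an azide-tetrazole ring closure: +0.9 kcal/mol, 36%. Eight of ten or more of the steps of this step's class keep within 7 points of its median; allow for as much on a next step of the class; less far the more downhill that next step is. This step's reaction energy is better taken from ωB97M-V/def2-TZVP, which on the same geometries gives -21.9 kcal/mol. At ωB97M-V/def2-TZVP the median reaction energy for this step's class would be about -31 kcal/mol in place of -23.3 kcal/mol. At ωB97M-V/def2-TZVP the median reaction energy for the azide-tetrazole ring closure would be about -5 kcal/mol in place of +0.9 kcal/mol, so over half of the steps counted for it are downhill, not uphill.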